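`[Pd:3]([Br:1])([C@@H:6](C(=O)OC)[CH2:4]c1ccccc1C1=NN([C@H](C1)c1cccc(c1)O)C(CC)=O)<-[P:5](C)(C)c1ccccc1`

A: The organic partner is an alkyl chain held on Pd3 through C6, which carries a methyl ester. Its neighbour C4 carries H4 and a benzene ring, and that ring has a pyrazoline ring at the ortho position.

B: What hangs on the pyrazoline ring?

A: One nitrogen carries a propanoyl group, and one ring carbon carries a benzene ring with a hydroxyl group. Here is the whole step: `[Pd:3]([Br:1])([C@@H:6](C(=O)OC)[CH2:4]c1ccccc1C1=NN([C@H](C1)c1cccc(c1)O)C(CC)=O)<-[P:5](C)(C)c1ccccc1>>[PdH:3]<-1([Br:1])(<-[P:5](C)(C)c2ccccc2)<-[CH:4](c2ccccc2C2=NN([C@@H](c3cccc(O)c3)C2)C(=O)CC)=[CH:6]1C(OC)=O`

B: What else sits on the metal?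

A: At the start Pd3 bears dimethylphenylphosphine and bromide. At the start H4 and C4 are held by Pd3 in an agostic contact, which the drawing leaves out.

B: And what happens to that contact?

A: As drawn, the step is a beta-hydride elimination at palladium. As drawn, Pd3-H4 forms, and C4-H4 breaks; C4 joins Pd3 as part of the bound alkene.

B: Where do the structures and numbers come from?

A: The source of both geometries and energies is a neural network potential named OrbMol v2.

B: A forecaster was given the structures, the kind of step and a remark on the starting form, and no number. It reasoned that the agostic contact had already paid for opening a site on the metal, leaving only a short, cheap slide of H4 from C4 onto Pd3. It placed the new hydride opposite bromide, a weak donor that would not compete across the metal, and took that as help towards a tight contact and a low barrier. The ester on C6 was thought to strengthen the bond from Pd3 to C6 and to drain the metal a little, adding some cost, while the aryl ring on C4 was thought to support the growing double bond and lower the barrier. The pyrazoline ring was expected mostly to turn out of the way at a minor cost, and the compact phosphine to look on. The end was pictured as a strained hydride-alkene species lying near the start in energy, which put the saddle point central to late. At that saddle point the forecaster wanted Pd3-H4 almost a full bond and C4-H4 well stretched.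

A: Now the calculation. OrbMol v2 imitates ωB97M-V/def2-TZVPD; a small network trained at that level on like steps corrected its electronic energies.

B: What is the barrier?

A: The measure is gas-phase electronic energy, from the starting form, unless noted. The step passes through a saddle point 2.5 kcal/mol above the start in electronic energy. A single initial conformer stands behind the barrier. For the barrier in electronic energy the guess stood at 5.5 kcal/mol, 3.0 kcal/mol too high.

B: What does the free energy say?

A: This step carries a free energy barrier of 1.3 kcal/mol at 298 K and one atmosphere (low modes treated after Grimme). Thermal terms come from the potential without the correction. In free energy at 298 K the end lies at -1.5 kcal/mol against the start.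

B: And the electronic energy of the end?

A: The end minus the start comes to -0.6 kcal/mol in electronic energy, and the two count as level. In one direction, forward or back, the barrier is near the error of the method. Zero-point energy is not part of the electronic energies, while a hydrogen moves in this step.

B: How far has H4 travelled at the saddle point?

A: C4-H4 is 1.21 Å at the start and 1.67 Å at the saddle. For C4-H4 in the transition state the forecast stood at 1.47 Å, 0.20 Å too short. Pd3-H4 is 1.55 Å in the transition state and 1.53 Å at the end. On Pd3-H4 at the saddle point the forecaster said 1.59 Å, which is 0.04 Å too long.

B: And the carbons on the metal?

A: At the start Pd3-C4 is 2.29 Å, at the saddle point 2.26 Å. At the transition state Pd3-C6 comes to 2.14 Å; it is 2.05 Å at the start and 2.26 Å at the end. C6-C4 measures 1.41 Å in the transition structure, against 1.48 Å at the start and 1.37 Å at the end.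

B: What do the other two ligands do?

A: Pd3-Br1 runs from 2.44 Å at the start to 2.49 Å at the saddle and to 2.54 Å at the end. At the start Pd3-P5 is 2.34 Å, at the saddle point 2.28 Å, at the end 2.24 Å. The angle P5-Pd3-H4 moves from 90° in the transition state to 80° at the end.

B: How does the product look?

A: The bound alkene ends with its two groups on one side of the double bond. At the start C6 stands across Pd3 from P5, at the end the former H4 from Br1, and no rearranged form was examined.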